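In `[CH2:7]=[N+:3]=[N-:8]` the methylene carbon C7 is bonded to the central nitrogen N3, which bears the positive formal charge, and the terminal nitrogen N8 bears the negative one. In `COB(OC)/[CH:9]=[CH:2]/C` the double bond C2-C9 carries a methyl group on C2 and a boron atom on C9; the boron holds two methoxy groups. The methyl group and the boron stand on opposite sides of the double bond.

Which bonds have to change to reach `COB(OC)[C@H:9]1[N:8]=[N:3][CH2:7][C@@H:2]1C`? C7-C2 forms and N8-C9 forms. C7-N3 drops to a single bond, and C2-C9 drops to a single bond as well. The carbon end of the three-atom unit is joined to the carbon with the methyl group, the nitrogen end to the carbon with the boron. The product as drawn holds a five-membered ring with a nitrogen-nitrogen double bond in it, and the formal charges are gone.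

What does the saddle point look like? The reacting atoms C7, N3, N8, C9 and C2 form a ring of five atoms there. The saddle point and the minima on both sides were optimised at B3LYP-D3(BJ)/def2-SVP in the gas phase; every other level named below is a single point on those structures.

Two questions are open. How high is the barrier at the level of the optimisation, and what do the other two levels give for it? A convention comes before any value: energies are given in electronic energy at B3LYP-D3(BJ)/def2-SVP in the gas phase, unless something else is named, and a barrier is counted from the separated molecules.

Taking the levels one after another, the barrier in electronic energy above the separated molecules in the gas phase, always with the saddle point and the minima on both sides as optimised at B3LYP-D3(BJ)/def2-SVP, comes to 9.1 kcal/mol at B3LYP-D3(BJ)/def2-SVP, 7.6 kcal/mol at B3LYP-D3(BJ)/6-31G(d) and 12.7 kcal/mol at ωB97X-D/6-311+G(d,p).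

What does the reaction energy amount to at each of the three? The optimisation's own level gives a -32.2 kcal/mol reaction energy in electronic energy between the separate, relaxed molecules of the two sides at B3LYP-D3(BJ)/def2-SVP in the gas phase. With the second basis set the result is a -36.3 kcal/mol reaction energy in electronic energy between the separate, relaxed molecules of the two sides at B3LYP-D3(BJ)/6-31G(d)//B3LYP-D3(BJ)/def2-SVP in the gas phase. The third level yields a -37.4 kcal/mol reaction energy in electronic energy between the separate, relaxed molecules of the two sides at ωB97X-D/6-311+G(d,p)//B3LYP-D3(BJ)/def2-SVP in the gas phase.

How do the two single-point barriers stand against that of the optimisation? For the second level, going from B3LYP-D3(BJ)/def2-SVP to B3LYP-D3(BJ)/6-31G(d)//B3LYP-D3(BJ)/def2-SVP, in electronic energy in the gas phase, lowers the barrier, counted from the separated molecules, by 1.4 kcal/mol. For the third level, going from B3LYP-D3(BJ)/def2-SVP to ωB97X-D/6-311+G(d,p)//B3LYP-D3(BJ)/def2-SVP, in electronic energy in the gas phase, raises the barrier, counted from the separated molecules, by 3.6 kcal/mol.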